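Begin at the reactant end of the path, with every bond still as drawn on the left of this scheme: `Cc1ccc(-c2ccc[c:1]([N+:2]#[C-:7])c2)cc1>>Cc1ccc(-c2ccc[c:1]([C:7]#[N:2])c2)cc1`. The step drawn here, read from left to right, is a rearrangement of an isocyanide to a nitrile.

What is the molecule at this end? It is `[C-]#[N+]c1cccc(-c2ccc(C)cc2)c1`: two benzene rings joined by a single carbon-carbon bond. One ring carries a methyl group at the position opposite that link. The other ring carries the isocyanide group, meta to the link.

Which atoms make up the reacting unit? C1 is the ring carbon that holds the group. N2 is the atom of the group bonded to C1, and it bears the formal positive charge. C7 is the terminal atom of the group; it bears the formal negative charge, and N2 is its one neighbour. Inside the group the drawing shows a triple bond.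

What is the molecule at the other end? It is `Cc1ccc(-c2ccc[c:1]([C:7]#[N:2])c2)cc1`. The two rings, the link between them and the methyl group stand as they did. C1 now carries a cyano group, with C7 attached to the ring and N2 as the terminal atom. Neither atom bears a formal charge here. No atom enters or leaves: reactant and product are isomers.

Which bonds change? One bond forms and one breaks, and both are at C1. C1-C7 forms. C1-N2 breaks. C7 and N2 stay bonded to each other, with a triple bond drawn on both sides, so the drawing gives that bond no change. The two atoms of the group simply trade places with respect to the ring.

What stands at and beside the reacting atoms? C1 is a ring carbon with two ring neighbours, and each of these carries a hydrogen atom and no substituent. The methyl-bearing ring is attached at the ring carbon just beyond one of those two neighbours. N2 and C7 carry no group of their own at either end of the path. The methyl group stands on the other ring, at its far side from the link.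

How far a bond has come means the share that it has made of its change in Wiberg bond order between the path's two ends; energies are electronic, at B3LYP-D3(BJ)/def2-SVP, in the gas phase, counted from the minimum at the reactant end of the path. 42.2 kcal/mol up to the saddle point, -19.2 kcal/mol from end to end of the path. The saddle point in numbers: C1-C7 1.64 Å (bond order 0.68) and C1-N2 1.79 Å (bond order 0.44). The 195 steps of its class, computed alike, have a median of 61% for how far the two forming and breaking bonds have come at the saddle point, and eight of ten lie between 53% and 62%; here it is 61% on the mean: this step lies at that median. Beside two other classes computed alike, from the most downhill on, each with its median reaction energy and the median of how far the bonds have come at its saddle points: 67 steps of the kind a diimide reduction of an alkyne: -89.5 kcal/mol, 15%; this step's own class, 195 steps: -19.3 kcal/mol, 61%; 409 steps of the kind a retro-hetero-Diels-Alder loss of carbon dioxide from a 3,6-dihydro-2-pyranone to a diene: -0.4 kcal/mol, 53%. Within 8 points of the median of this step's class: there lie eight of ten or more of its steps, and so much a next step of the class has to allow for.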